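`CC[C@H:5]([C:4]#[CH:8])[O:2][CH:9]=[CH2:6]`

Let us put the bonds on the whiteboard, colleagues. C6-C8 forms and O2-C5 breaks; these are the two bonds that are made and lost as drawn. Around them the multiple bonds are redrawn. C9-O2 rises to a double bond, and C5-C4 rises to a double bond. C6-C9 drops to a single bond, and the triple bond C4-C8 is drawn double on the product side. We start from `CC[C@H:5]([C:4]#[CH:8])[O:2][CH:9]=[CH2:6]`, where O2 links the carbon C5, which bears the ethyl group and the alkyne, to the vinyl group. We end at `CC[CH:5]=[C:4]=[CH:8][CH2:6][CH:9]=[O:2]`, an allene with an aldehyde group at the other end of the chain.

Follow the reacting atoms round: O2, C5, C4, C8, C6, C9, and back to O2. At the saddle point these atoms form a ring of six atoms. The geometries, the saddle point's and those of the minima on both sides, are optimised at B3LYP-D3(BJ)/def2-SVP in the gas phase, and each further level is a single point on them.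

Now we need energies, so we fix our convention: what follows is electronic energy at B3LYP-D3(BJ)/def2-SVP in the gas phase wherever nothing else is named, with each barrier counted from the reactant at its lowest located minimum. How high is the saddle point above the reactant? For this climb we have a 26.4 kcal/mol barrier in electronic energy above the reactant at its lowest located minimum at B3LYP-D3(BJ)/def2-SVP in the gas phase. And what does the step give back? The calculation finds a reaction energy of -22.1 kcal/mol in electronic energy between the separate, relaxed molecules of the two sides at B3LYP-D3(BJ)/def2-SVP in the gas phase.

What does the number look like at the other levels? We go through them one by one. We begin with a 25.5 kcal/mol barrier in electronic energy above the reactant at its lowest located minimum at B3LYP-D3(BJ)/def2-TZVP//B3LYP-D3(BJ)/def2-SVP in the gas phase. As for the shift, in electronic energy in the gas phase, the change from B3LYP-D3(BJ)/def2-SVP to B3LYP-D3(BJ)/def2-TZVP//B3LYP-D3(BJ)/def2-SVP moves the barrier, counted from the reactant at its lowest located minimum, by 0.9 kcal/mol, which counts as about the same. For the whole step this level has a reaction energy of -22.2 kcal/mol in electronic energy between the separate, relaxed molecules of the two sides at B3LYP-D3(BJ)/def2-TZVP//B3LYP-D3(BJ)/def2-SVP in the gas phase.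

Next on our list comes a 27.8 kcal/mol barrier in electronic energy above the reactant at its lowest located minimum at PBE0-D3(BJ)/def2-SVP//B3LYP-D3(BJ)/def2-SVP in the gas phase. Against the geometry's own level, in electronic energy in the gas phase, the change from B3LYP-D3(BJ)/def2-SVP to PBE0-D3(BJ)/def2-SVP//B3LYP-D3(BJ)/def2-SVP raises the barrier, counted from the reactant at its lowest located minimum, by 1.4 kcal/mol. Beside it stands a reaction energy of -23.7 kcal/mol in electronic energy between the separate, relaxed molecules of the two sides at PBE0-D3(BJ)/def2-SVP//B3LYP-D3(BJ)/def2-SVP in the gas phase.

The remaining entry is a 32.0 kcal/mol barrier in electronic energy above the reactant at its lowest located minimum at ωB97X-D/def2-SVP//B3LYP-D3(BJ)/def2-SVP in the gas phase. Across the step we write down a reaction energy of -22.6 kcal/mol in electronic energy between the separate, relaxed molecules of the two sides at ωB97X-D/def2-SVP//B3LYP-D3(BJ)/def2-SVP in the gas phase. For the shift here, in electronic energy in the gas phase, the change from B3LYP-D3(BJ)/def2-SVP to ωB97X-D/def2-SVP//B3LYP-D3(BJ)/def2-SVP raises the barrier, counted from the reactant at its lowest located minimum, by 5.6 kcal/mol.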